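Note to self: keep the barrier numbers for this step apart. Start with the drawing: `C/[CH:5]=[CH:2]\[CH:7]=[CH2:9].C/[N:3]=[CH:4]/C1OCCO1>>C[C@@H:5]1[CH:2]=[CH:7][CH2:9][C@@H:4](C2OCCO2)[N:3]1C`. In the diene the chain runs C9, C7, C2, C5. C5 carries a methyl group, C9 is a methylene end, and C2 and C7 hold one hydrogen each. In the other partner, N3 carries a methyl group. Its double-bond neighbour C4 carries a five-membered ring with two oxygens, attached through the ring carbon between those oxygens.

As drawn, from left to right, this step is a hetero-Diels-Alder reaction of a diene with a heterodienophile.

Reading across to the product, C9-C4 forms and C5-N3 forms, which closes a six-membered ring of N3, C4, C9, C7, C2 and C5. C7-C2 rises to a double bond. C9-C7 and C2-C5 each drop to a single bond, and C4-N3 drops to a single bond as well. In the calculation the transition state is endo, with the reacting atoms in a ring of six.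

How high is the barrier to all this? And which zero does a quoted barrier belong to? Ground rule for everything below: the level is ωB97M-V/def2-TZVP//B3LYP-D3(BJ)/def2-SVP in the gas phase, the energies are given in electronic energy and a barrier is counted from the separated molecules, unless something else is named. The saddle point then carries a barrier of 33.5 kcal/mol at ωB97M-V/def2-TZVP//B3LYP-D3(BJ)/def2-SVP in the gas phase, in electronic energy, above the separated molecules.

The same saddle point also carries a barrier of 34.2 kcal/mol at ωB97M-V/def2-TZVP//B3LYP-D3(BJ)/def2-SVP in the gas phase, in electronic energy, above the complex of the two partners. And the gap between the two zeros? Counted from the complex of the two partners the barrier in electronic energy at B3LYP-D3(BJ)/def2-SVP in the gas phase is 2.5 kcal/mol higher than counted from the separated molecules. The depth of the complex is no sharp number here: in a double-zeta basis close partners borrow each other's basis functions, and that lowers both the complex and the transition state by a few kcal/mol against the separated molecules.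

Next question: what happens to the count from the separated molecules when the structures stay put and only the energy method changes? Level after level on the same structures (the saddle point and the minima on both sides, from B3LYP-D3(BJ)/def2-SVP), the barrier in electronic energy above the separated molecules in the gas phase reads 25.4 kcal/mol at B3LYP-D3(BJ)/def2-SVP, 31.5 kcal/mol at B3LYP-D3(BJ)/def2-TZVP, 30.2 kcal/mol at M06-2X/6-311+G(d,p), 29.1 kcal/mol at ωB97X-D/def2-SVP and 33.5 kcal/mol at ωB97M-V/def2-TZVP. Each of these can be set beside the number from the method that produced the geometries. Going through them singly, set against B3LYP-D3(BJ)/def2-SVP, B3LYP-D3(BJ)/def2-TZVP//B3LYP-D3(BJ)/def2-SVP raises the barrier, counted from the separated molecules, by 6.1 kcal/mol; both barriers are in electronic energy in the gas phase. Likewise, set against B3LYP-D3(BJ)/def2-SVP, M06-2X/6-311+G(d,p)//B3LYP-D3(BJ)/def2-SVP raises the barrier, counted from the separated molecules, by 4.8 kcal/mol; both barriers are in electronic energy in the gas phase. And set against B3LYP-D3(BJ)/def2-SVP, ωB97X-D/def2-SVP//B3LYP-D3(BJ)/def2-SVP raises the barrier, counted from the separated molecules, by 3.7 kcal/mol; both barriers are in electronic energy in the gas phase.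

Where does the step lead? The step shows a reaction energy of -30.3 kcal/mol at ωB97M-V/def2-TZVP//B3LYP-D3(BJ)/def2-SVP in the gas phase, in electronic energy, between the minima at the two ends of the path. The step also shows a reaction energy of -29.9 kcal/mol at B3LYP-D3(BJ)/def2-SVP in the gas phase, in electronic energy, between the minima at the two ends of the path.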